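A: On seeing the structures, the forecaster thought of a hydrogen transfer joined to a ring closure. The reaction is `C[C:4](C(O)N[CH3:8])=[O:7]>>C[C:4]1([OH:7])C(O)N[CH2:8]1`. Reading the drawn structures: C8-C4 forms, O7-H8 forms, C8-H8 breaks, and the reacting atoms C8, H8, O7 and C4 make a ring of four atoms at the transition state.

B: And the product itself holds a ring of four atoms, closed by the new carbon-carbon bond. What did the forecaster make of the hydrogen shift?

A: The forecaster reasoned that the hydrogen would have to move over a short span at an acute angle. It reasoned that such a four-centre arrangement should carry a large penalty. Nothing in the geometry was expected to ease that.

B: Did the neighbouring groups count for anything in its view?

A: The forecaster thought that the nitrogen next to C8 should weaken the bond to H8 somewhat. It reasoned that the methyl group on C4 should make the carbonyl carbon slightly less ready for attack. To the forecaster these effects should weigh little beside the cost of the four-centre transfer. A very high barrier was therefore expected.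

B: And the look of the transition state?

A: The forecaster argued that the bonds traded should roughly balance, and that the new small ring should put the product well above the reactant. From that it inferred that the transition state should be late and product-like. The hydrogen was expected to be stretched away from C8 and close to O7.

B: Then the geometry of the calculated saddle point.

A: The calculation gives lengths of 1.98 Å for C8-C4 and 1.29 Å for O7-H8 and 1.50 Å for C8-H8 at the transition state.

B: How far have the bonds changed there? Say what the quantities mean.

A: For the definitions, the charges are IAO charges and the bond orders are of Wiberg's kind, in the IAO basis, at B3LYP-D3(BJ)/def2-SVP on the data set's geometries. On the breaking bond: C8-H8 stands at 75% of its change in bond order at the transition state. On the two forming bonds: C8-C4 stands at 44% of its change in bond order, and O7-H8 stands at 33% of its change in bond order.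

B: And the carbonyl bond, drawn double in the reactant and single in the product?

A: The calculation gives a C4-O7 bond order of 1.15 at the transition state. Over the three bonds: on average the three forming and breaking bonds stand at 51% of their change in bond order.

B: What does the hydrogen carry?

A: The calculation finds H8 with a charge of 0.37 e, between C8 with a charge of -0.34 e and O7 with a charge of -0.61 e.

B: Now the energies. Under which convention?

A: For all of them, the level is B3LYP-D3/TZVP in the gas phase and the energies are given in electronic energy, unless something else is named; a barrier is counted from the reactant as the data set optimised it on its own. The RGD1 data set reports no path followed from this saddle point at a DFT level; it assigned the saddle point to this reaction with a trained classifier; the energies, at B3LYP-D3/TZVP, are the set's own, and the bond orders and charges are ours, at B3LYP-D3(BJ)/def2-SVP on the set's geometries.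

B: How high is the climb?

A: The calculation gives a 91.4 kcal/mol barrier in electronic energy at B3LYP-D3/TZVP in the gas phase (above the reactant as the data set optimised it on its own).

B: And the two sides against each other?

A: The calculation gives a 20.6 kcal/mol reaction energy in electronic energy at B3LYP-D3/TZVP in the gas phase (between the molecules of the two sides, each as the data set optimised it on its own). For the way back it gives a reverse barrier of 70.8 kcal/mol in electronic energy at B3LYP-D3/TZVP in the gas phase (above the product as the data set optimised it on its own).

B: Take the items one at a time. The barrier?

A: On the barrier: the blind forecast of 62.0 kcal/mol for the barrier in electronic energy at B3LYP-D3/TZVP in the gas phase (above the reactant as the data set optimised it on its own) lies 29.4 kcal/mol under the calculated value.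

B: The character of the transition state?

A: On its position: the blind forecast that the transition state would be late does not hold: the transition state is central.

B: The two distances to the hydrogen?

A: On the oxygen side: the blind forecast of 1.25 Å for O7-H8 at the transition state is 0.04 Å shorter than the calculated value and counts as a hit. On the carbon side: the forecast of 1.45 Å for C8-H8 is 0.05 Å shorter than the calculated value and counts as a hit.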